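How high is the barrier when this neutral copper amidate takes on an aryl bromide? Start with the drawing: `O=C1/C(=C\N2CCCC2)c2ccccc2N1c1ccc[c:4]([Br:1])c1.[Cu:3]<-1([N:6]2C(CCC2)=[O:2])<-[NH](C)CC[NH:5]1C>>[Cu:3]<-1(<-[NH](C)CC[NH:5]1C)([N:6]1CCCC1=[O:2])([c:4]1cccc(c1)N1c2ccccc2/C(=C/N2CCCC2)C1=O)[Br:1]`. The change drawn is an oxidative addition of an aryl halide to a neutral copper complex. As the drawing has it, Cu3-C4 and Cu3-Br1 form, and C4-Br1 breaks. OrbMol v2 (a neural network potential) provided both geometries and energies. Arrows in the drawing mark ligands that give both electrons of the bond. The two drawn molecules lie together as a single complex at the start. At the start Cu3 holds dimethylethylenediamine and a deprotonated pyrrolidinone. N6 belongs to the pyrrolidinone ring, with O2 on its carbonyl carbon, and H5 sits on a diamine nitrogen. At the start the aryl halide lies beside the complex and is not bound to Cu3, so the barrier holds its whole approach. The benzene ring holding C4 and Br1 also carries, meta to C4, the nitrogen of an oxindole, and the exocyclic double bond of that oxindole leads to a pyrrolidine.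

The forecaster had the structures, the type of step, the method and a remark on the start, and no number. The forecaster pictured Cu3 as an electron-rich centre, held by the strongly donating amidate nitrogen N6 and by a weaker, perhaps loosely chelating diamine. It judged that the anionic amidate pushed enough density onto the metal to make insertion possible at all, yet reaching the trivalent state looked costly for copper, whose d shell is contracted and low-lying, and it settled on a high barrier. The meta nitrogen on the aryl ring seemed a mild inductive withdrawer that helped only a little, while the bond from C4 to Br1 looked fairly weak. Leaving a stacked or hydrogen-bonded encounter minimum added some climb, and a contact from H5 to Br1 or O2 was thought to return part of it at the transition state. The new bonds to Cu3 did not seem to repay the broken bond and the strain of trivalent copper, which put the product uphill. The saddle point was pictured as a somewhat late ring of Cu3, C4 and Br1, with the copper-carbon bond nearly formed and the carbon-bromine bond well stretched.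

On to the calculation. OrbMol v2 was fitted to ωB97M-V/def2-TZVPD; a small network taught at that level on like steps corrected the electronic energies. All three points were computed with paired spins, as a singlet. Gas-phase electronic energy is meant, counted from the first minimum. The step costs a 17.2 kcal/mol barrier. The barrier is counted from a single conformer and arrangement of the partners, and a lower one is not ruled out. The end lies 10.2 kcal/mol above the start, which leaves 7.0 kcal/mol for the reverse step. Verdict on the energies: the forecast of 29.0 kcal/mol for the barrier ended up 11.8 kcal/mol too high, and the guess for the end minus the start, 13.0 kcal/mol, turned out 2.8 kcal/mol too high.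

Now the bonds, starting with the one that breaks. C4-Br1 goes from 1.90 Å at the outset to 2.21 Å at the top and to 3.06 Å at the finish. The guess of 2.25 Å for C4-Br1 in the transition structure was 0.04 Å too long. Then the new bond to carbon. Cu3-C4 is 2.05 Å at the top and 1.91 Å at the finish. On Cu3-C4 at the transition state the forecaster gave 1.98 Å, which is 0.07 Å too short. Next, the other contacts on the metal. At the top Cu3-Br1 is 2.38 Å, at the finish 2.35 Å. Cu3-N6 is 1.98 Å at the top and 1.91 Å at the finish. For the shape around the metal: at the top the angle C4-Cu3-Br1 is 59°, at the finish 91°, and the angle N6-Cu3-C4 is 100° at the top and 84° at the finish. Last entry in my notes, linking the diamine to the amidate oxygen: the contact H5···O2 runs from 2.0 Å at the outset to 1.8 Å at the top and to 1.9 Å at the finish. Just this one step of the cycle was calculated. Copper holds one nitrogen of the chelating ligand only loosely at the end of this step.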